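`F[C:5]([CH:6]=[CH2:3])=[CH2:8].CO/[CH:4]=[CH:1]/[N+](=O)[O-]`

I start with the bonds. C3-C4 forms. C8-C1 forms. Those are the two new bonds between `F[C:5]([CH:6]=[CH2:3])=[CH2:8]` and `CO/[CH:4]=[CH:1]/[N+](=O)[O-]`. Inside the fluorinated molecule, C3-C6 drops to a single bond, and C5-C8 drops to a single bond. Between them, C6-C5 rises to a double bond. In the nitro partner, C4-C1 drops to a single bond. The fluorine stays on C5, the methoxy group on C4, the nitro group on C1. I write down the product: `CO[C@H:4]1[CH2:3][CH:6]=[C:5](F)[CH2:8][C@@H:1]1[N+](=O)[O-]`. At the saddle point the reacting atoms form a ring of six atoms, and its shape is endo.

Now my question. How high is the barrier? And which barrier do I mean, when one saddle point can be quoted in several kinds of energy? I fix a convention before any number: the level is ωB97M-V/def2-TZVP//B3LYP-D3(BJ)/def2-SVP in the gas phase and the energies are given in electronic energy, unless something else is named; a barrier is counted from the separated molecules.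

I begin with the bare value. For this saddle point the calculation finds a barrier in electronic energy above the separated molecules at ωB97M-V/def2-TZVP//B3LYP-D3(BJ)/def2-SVP in the gas phase that comes to 25.7 kcal/mol.

Next I let the vibrations in. What does that correction do? Here going from electronic energy to electronic energy with zero-point energy at B3LYP-D3(BJ)/def2-SVP in the gas phase raises the barrier, counted from the separated molecules, by 1.3 kcal/mol. I commit to that and move on.

I add the thermal terms. The computed result is a barrier in enthalpy above the separated molecules at ωB97M-V/def2-TZVP//B3LYP-D3(BJ)/def2-SVP in the gas phase that comes to 26.2 kcal/mol. Seen from the bare value, going from electronic energy to enthalpy at B3LYP-D3(BJ)/def2-SVP in the gas phase moves the barrier, counted from the separated molecules, by 0.5 kcal/mol, which counts as about the same.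

Now the step after that. What happens when two molecules become one saddle point? I arrive at a barrier in free energy (harmonic, 1 atm) above the separated molecules at ωB97M-V/def2-TZVP//B3LYP-D3(BJ)/def2-SVP in the gas phase that comes to 40.7 kcal/mol. Counted as a correction, going from electronic energy to free energy (harmonic, 1 atm) at B3LYP-D3(BJ)/def2-SVP in the gas phase raises the barrier, counted from the separated molecules, by 15.0 kcal/mol.

The low modes are my next worry. How does the answer respond when they are treated after Grimme? With that treatment I get a barrier in free energy (low modes after Grimme, 1 atm) above the separated molecules at ωB97M-V/def2-TZVP//B3LYP-D3(BJ)/def2-SVP in the gas phase that comes to 41.0 kcal/mol.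

One choice remains, the standard state. For a free energy of dissolved species the standard state is a fixed reference concentration of every species, one mole per litre, in place of a reference pressure of an ideal gas. I change the reference and keep the harmonic modes: going from electronic energy to free energy (harmonic, 1 M) at B3LYP-D3(BJ)/def2-SVP in the gas phase raises the barrier, counted from the separated molecules, by 13.1 kcal/mol. Finally I take both choices at once, and the optimised structures yield a barrier in free energy (low modes after Grimme, 1 M) above the separated molecules at ωB97M-V/def2-TZVP//B3LYP-D3(BJ)/def2-SVP in the gas phase that comes to 39.1 kcal/mol.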